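`c1ccc([N+:3](=[CH2:5])[O-:4])cc1.FC(F)(F)[CH:6]=[CH2:7]>>FC(F)(F)[C@@H:6]1[O:4][N:3](c2ccccc2)[CH2:5][CH2:7]1`

`c1ccc([N+:3](=[CH2:5])[O-:4])cc1.O=C[CH:6]=[CH2:7]>>O=C[C@@H:6]1[O:4][N:3](c2ccccc2)[CH2:5][CH2:7]1`

The two reactions shown share their class: either one, taken from left to right as drawn, is a 1,3-dipolar cycloaddition of a nitrone to an alkene.

One group separates the two reactions: the trifluoromethyl member carries a trifluoromethyl group on C6, where the formyl member carries a formyl group. The left-hand side of each reaction holds two separate molecules. One of them is the same in both members: the nitrone, with a phenyl ring on N3, a formal positive charge on N3, a formal negative charge on O4, and C5 as a methylene end doubly bonded to N3. The other is an alkene, with C7 as its methylene end and the changed group on C6. The right-hand side of each reaction holds a single molecule, a five-membered ring of O4, N3, C5, C7 and C6 with no formal charges. Two bonds stand there that the left-hand side does not have: C5-C7 and O4-C6 form. C5-N3 drops to a single bond, and C7-C6 drops to a single bond. The changed group therefore sits directly on an atom whose bonds change. On the left-hand side, C6 is an alkene carbon bearing that group. On the right-hand side, C6 is a ring carbon bonded to O4 and C7, and it bears the same group. In the trifluoromethyl group and in the formyl group, one carbon is bonded to C6; the fluorine atoms and the formyl oxygen stand two bonds from C6.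

Reactants and products keep their gas-phase structures, and the solvent model is applied to these in a single-point calculation; which member has the lower, that is the more negative, reaction energy is said only for differences above 1.0 kcal/mol; either member's reaction energy is a difference between the separate, relaxed molecules of the two sides: right-hand side less left-hand side; neither the kind of energy nor the level changes: each number is an electronic reaction energy at B3LYP-D3(BJ)/def2-SVP.

For the reaction energy in the gas phase the calculation returns -38.5 kcal/mol for the trifluoromethyl member and -34.4 kcal/mol for the formyl member: a difference of 4.1 kcal/mol, and the trifluoromethyl member lies lower.

The reaction energies in a conductor-like polarizable continuum model of toluene are -37.1 kcal/mol (the trifluoromethyl member) and -32.1 kcal/mol (the formyl member); the two differ by 5.0 kcal/mol, with the trifluoromethyl member the lower.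

Run the formyl member's reaction forwards and the trifluoromethyl member's backwards, on paper: the energy of that exchange is the formyl member's reaction energy less the trifluoromethyl member's.

The shifts from the gas phase to the conductor-like model of toluene are +1.4 kcal/mol (the trifluoromethyl member) and +2.3 kcal/mol (the formyl member); the difference between the two changes by 0.9 kcal/mol, from +4.1 kcal/mol to +5.0 kcal/mol.

Within the class (286 counted pairs from 353 reactions), the median sizes are 2.1 kcal/mol for the shift of a reaction energy and 0.4 kcal/mol for the change of a difference; in eight pairs out of ten the change stays at 0.7 kcal/mol or less; for the 195 pairs that can be ranked in the gas phase, the ranking in the conductor-like model of toluene is the same in 176, reversed in none and too close to call in 19; that count includes this pair.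

For one more pair from the class, no correction is applied: the difference in the gas phase is taken over in the conductor-like model of toluene, and eight times out of ten that misses by 0.7 kcal/mol or less; in 176 of the 195 ranked pairs the lower member stays the same; single reaction energies are shifted at least twice as much, 2.1 kcal/mol against 0.4 kcal/mol in the median; agreement between the two settings is counted; the accuracy of the continuum model is a separate matter.

This pair: a change of 0.9 kcal/mol in the difference, outside the 0.7 kcal/mol that covers eight pairs in ten; the ranking is the same both times: the trifluoromethyl member lies lower in the gas phase and in the conductor-like model of toluene.

How often such an estimate holds was counted on some computed cases of the class; for further cases it may hold less often.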